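Bonds to make and break, by atom label, for this step: `COc1cccc([C:9]#[N+:8][S-:7])c1.C[C:2]#[C:5]Br>>COc1cccc(-[c:9]2[n:8][s:7][c:2](C)[c:5]2Br)c1`. The step drawn here, read from left to right, is a 1,3-dipolar cycloaddition of a nitrile sulfide to an alkyne.

New on the product side are two bonds: C9-C5 and S7-C2. Neither of the two reacting molecules comes apart at any bond as drawn, and nothing is marked as breaking. What is gone from the drawing is the pair of triple bonds: C9-N8 is triple on the left and a ring bond on the right, and C5-C2 is triple on the left and a ring bond on the right.

Left side, first molecule: the nitrile sulfide. A benzene ring carries a methoxy group and, meta to it, the carbon C9. C9 is triple-bonded to N8, and N8 is bonded to the terminal sulfur S7. The formal charges are plus on N8 and minus on S7.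

Left side, second molecule: bromopropyne, an alkyne with two different ends. C2 carries a methyl group and C5 carries a bromine atom. There is no hydrogen on either alkyne carbon, and none on C9.

Right side: one neutral molecule with no formal charges, an isothiazole with the methoxyphenyl group, the methyl group and the bromine atom all on its ring carbons. That ring is five-membered, with nitrogen and sulfur as neighbours. Going round it by label: C9, N8, S7, C2, C5, and back to C9.

The energies are electronic, in the gas phase; the geometries come from B3LYP-D3(BJ)/def2-SVP and stay the same at both levels; by reaction energy is meant the difference between the separate, relaxed molecules of the two sides. For this step the calculation gives a reaction energy of -70.7 kcal/mol at B3LYP/def2-SVP and of -81.1 kcal/mol at B3LYP-D3(BJ)/def2-SVP: a shift of -10.4 kcal/mol. Within the class, over 396 counted steps, the shift has its median at -8.8 kcal/mol; -10.6 kcal/mol to -7.0 kcal/mol holds eight of ten; among those counted, this step lies inside that span. For a further step of this class, take 8.8 kcal/mol off the value at B3LYP/def2-SVP, and the result estimates its reaction energy at B3LYP-D3(BJ)/def2-SVP; the margin is 1.8 kcal/mol, that span's farthest reach from its median; what the margin covers is the shift's spread among the counted steps, not the error of either level. This step by the rule: -70.7 kcal/mol less 8.8 kcal/mol comes to -79.5 kcal/mol; at B3LYP-D3(BJ)/def2-SVP the calculation gives -81.1 kcal/mol, a gap of 1.6 kcal/mol, inside the margin.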